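Student: How close can somebody come to this transition state with only the drawn molecules in hand?

The forecaster could see the two reactants, the product, the bonds that change, the level and the medium. It saw no energy, no length and no bond order. The structures themselves say this much: partner A is `Br[c:1]1[cH:9][cH:3][cH:6]o1`, which bears C1, C3, C6 and C9, and partner B is `[CH:8]#[C:7]C#N`, which bears C7 and C8. The five-membered ring of `Br[c:1]1[cH:9][cH:3][cH:6]o1` holds one oxygen atom, with bromine on C1 and a hydrogen on C6. In `[CH:8]#[C:7]C#N` the cyano group stands on C7, and C8 carries a hydrogen. In the product `N#C[C:7]1=[CH:8][C@@:1]2(Br)[CH:9]=[CH:3][C@@H:6]1O2` C1-C8 forms and C6-C7 forms, so the oxygen ends up as a bridge between C1 and C6.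

On the barrier, the forecaster reasoned that the oxygen ring would be a reluctant four-carbon component, since it would have to give up the stabilization of its cyclic pi system. It expected the cyano group to help by pulling down the empty orbital of the alkyne, but it thought that this help would not make the reaction quick. The forecaster reasoned that bringing two molecules together would add an entropic cost in free energy.

On the two new bonds, the forecaster argued that the cyano group would polarize the alkyne toward C8 as the end with the bigger orbital coefficient. It thought that the lone pairs of bromine would give C1 the bigger coefficient on the ring, which is probably mistaken, since such donation usually gives it to the far end, C6. The forecaster concluded that C1-C8 would be the more advanced contact and that C6-C7 would stay longer.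

On the look of the saddle point, the forecaster assumed a reaction that would cost free energy and a ring that would lose its stabilization, so it thought the saddle point would not come very early. It expected the forming bonds to be still long, so it judged the transition state to be central.

Now to the calculation, geometry to begin with. The reacting atoms form a ring of six atoms, and the optimised saddle point has C1-C8 at 1.98 Å at the transition state. The forecast of 2.15 Å for C1-C8 was 0.17 Å too long. The other contact is found as C6-C7 at 2.36 Å. On that distance, the forecast of 2.40 Å for C6-C7 was 0.04 Å too long, which counts as a hit.

The height needs a convention: energies are given in free energy (harmonic, 1 M) at ωB97M-V/def2-TZVP//B3LYP-D3(BJ)/def2-SVP in the gas phase, unless something else is named, and a barrier is counted from the separated molecules. The climb comes out as a barrier of 30.9 kcal/mol in free energy (harmonic, 1 M) above the separated molecules at ωB97M-V/def2-TZVP//B3LYP-D3(BJ)/def2-SVP in the gas phase. As to this number, the blind forecast of 31.0 kcal/mol for the barrier in free energy (harmonic, 1 M) above the separated molecules at ωB97M-V/def2-TZVP//B3LYP-D3(BJ)/def2-SVP in the gas phase was 0.1 kcal/mol too high, which counts as a hit.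

What remains is how far the bonds have come, and for that bond orders are Wiberg bond orders in the IAO basis and charges are IAO charges, at B3LYP-D3(BJ)/def2-SVP. By this measure C1-C8 has covered 49% of the way to its product bond order at the transition state, while C6-C7 has covered 30% of the way to its product bond order. In the calculation, the two forming bonds have made 39% of their change in bond order on average. For the position along the path, the blind forecast that the transition state would be central does not hold: this is an early transition state.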